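Notes to self on one cycloaddition, forecast against calculation. What the forecaster could see: the two drawn reactants, the drawn product, the bonds that change, and the level and medium that were asked for. What it could not see: any energy, any length, any bond order from the calculation.

The structures, as drawn. To fix the names, partner A is `[CH2-:3]/[N+:9](C)=[CH:2]/C#N`, which bears C2, C3 and N9, and partner B is `[CH2:7]=[CH:4]C(C)(C)C`, which bears C4 and C7. In partner A, N9 carries a methyl group and a formal positive charge, C3 is a methylene end with a formal negative charge, and C2 carries the cyano group. In partner B, C4 carries the tert-butyl group and C7 is the terminal methylene end. The whole step, with labels, is `C/[N+:9]([CH2-:3])=[CH:2]\C#N.CC(C)(C)[CH:4]=[CH2:7]>>CC(C)(C)[C@@H:4]1[CH2:3][N:9](C)[C@H:2](C#N)[CH2:7]1`. C2-C7 forms and C3-C4 forms, so a ring closes. The product `CN1C[C@@H](C(C)(C)C)C[C@H]1C#N` has a five-membered ring with one nitrogen in it. The saddle point treated here is the endo one.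

Now the forecast, shortened. The forecaster reasoned that the alkene offers no pull on the ylide that would help the barrier. It thought the cyano group would stabilise the ylide and would make it less reactive. From these two points it expected a barrier of middling height, one that could still be crossed. On the lengths, the forecaster argued that C3 has to reach the carbon with the tert-butyl group, so that this contact would be pushed outward. The contact of C2 with the open methylene end C7 was expected to come closer. The forecaster therefore expected C2-C7 to be the shorter of the two forming bonds and C3-C4 the longer. With both contacts still long, the forecaster concluded that the transition state would come early on the path. It reasoned that this would suit a reaction expected to release much energy in making two sigma bonds.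

On to the calculation, geometry ahead of energy. The optimised saddle point has a single imaginary frequency of 333i cm-1. In that structure I find C2-C7 measuring 2.40 Å at the transition state. For this contact, the forecast of 2.25 Å for C2-C7 came out 0.15 Å too short, which counts as a hit. The other new bond comes out as C3-C4 measuring 2.39 Å. The forecast of 2.48 Å for C3-C4 came out 0.09 Å too long, which counts as a hit. Side by side, C2-C7 at the transition state, 2.40 Å, and C3-C4, 2.39 Å, are about the same. For reference at the far end, the path closes with C2-C7 measuring 1.55 Å at the product end of the path and C3-C4 measuring 1.57 Å.

How far have the bonds come at the saddle point? A convention is needed for that: by bond order is meant the Wiberg bond order in the IAO basis, by charge the IAO charge, at B3LYP-D3(BJ)/def2-SVP. With it, C2-C7 stands at 28% of its change in bond order at the transition state, and C3-C4 stands at 30% of its change in bond order. The alkene bond of partner B shows a bond order of 1.62 for C7-C4, and the ylide shows a bond order of 1.35 for C3-N9. The same analysis returns a synchronicity of 0.96 at the transition state. On the location of the saddle point along the path, the blind forecast that the transition state would be early holds: the saddle point is early.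

Next the frontier orbitals and the charge that moves between the partners. On the gaps, the gap from the HOMO of partner A to the LUMO of partner B at B3LYP-D3(BJ)/def2-SVP, 5.7 eV, and the gap from the HOMO of partner B to the LUMO of partner A at B3LYP-D3(BJ)/def2-SVP, 5.6 eV, are about the same. As for charge, partner A has given up 0.06 e of charge at the transition state.

Energies now, and their convention: what follows is electronic energy at ωB97M-V/def2-TZVP on geometries from B3LYP-D3(BJ)/def2-SVP in the gas phase wherever nothing else is named, with each barrier counted from the separated molecules. The split of the barrier into its parts gives this for the bending of the partners: the electronic distortion energy of partner A at B3LYP-D3(BJ)/def2-SVP in the gas phase, 8.8 kcal/mol, and that of partner B, 9.1 kcal/mol, are about the same. Against that cost stands an electronic interaction energy of -15.5 kcal/mol between the two distorted partners at the transition state at B3LYP-D3(BJ)/def2-SVP in the gas phase. The continuum models were tried too: going from the gas phase to a conductor-like polarizable continuum model of toluene at B3LYP-D3(BJ)/def2-SVP, in electronic energy, raises the barrier, counted from the separated molecules, by 1.4 kcal/mol. Likewise, going from the gas phase to a conductor-like polarizable continuum model of acetonitrile at B3LYP-D3(BJ)/def2-SVP, in electronic energy, raises the barrier, counted from the separated molecules, by 2.5 kcal/mol. For the reaction as a whole there is a reaction energy in electronic energy between the separate, relaxed molecules of the two sides at ωB97M-V/def2-TZVP//B3LYP-D3(BJ)/def2-SVP in the gas phase that comes to -65.5 kcal/mol. Two other functionals, to see the spread. One of them yields a barrier of 3.7 kcal/mol in electronic energy above the separated molecules at PBE0-D3(BJ)/def2-TZVP//B3LYP-D3(BJ)/def2-SVP in the gas phase. Another yields a barrier of 6.4 kcal/mol in electronic energy above the separated molecules at ωB97X-D/def2-TZVP//B3LYP-D3(BJ)/def2-SVP in the gas phase. The value to keep for this step is a barrier of 5.6 kcal/mol in electronic energy above the separated molecules at ωB97M-V/def2-TZVP//B3LYP-D3(BJ)/def2-SVP in the gas phase. Set against that number, the blind forecast of 17.0 kcal/mol for the barrier in electronic energy above the separated molecules at ωB97M-V/def2-TZVP//B3LYP-D3(BJ)/def2-SVP in the gas phase came out 11.4 kcal/mol too high.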